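What could the forecaster see? I list it. The two reactants, `C[C:2]#[N:8]` and `C=N[CH:3]=O`. The product, `C=N[C:3](=O)/[N:8]=[CH:2]/C`. The bonds that change, the level and the medium. It saw no number of the calculation.

I read the structures myself. In the reactants H3 sits on C3, the carbon that also carries the oxygen. C2 and N8 share the triple bond of the nitrile, and C2 carries a methyl group. In the product the former H3 sits on C2. So C3-H3 breaks and C2-H3 forms. C3-N8 forms as well. In the product C2 and N8 are drawn with a double bond. The four reacting atoms, C2, N8, C3 and H3, make a ring of four at the saddle point. That much is plain drawing.

Now the forecaster's reasoning. The forecaster pictured one four-centred transition state for all three bond changes. It reasoned that such a ring would be poorly aligned, since the hydrogen and C3 should have to approach the nitrile from awkward directions. The forecaster judged the nitrile nitrogen a weak nucleophile. It thought the formyl carbon only a weak electrophile, because the neighbouring nitrogen should feed its lone pair into the carbonyl group, but this premise is probably mistaken: that is an imine nitrogen, which donates much less than the nitrogen of an ordinary amide. The forecaster assumed that the methyl group would give scant help. From all this a high barrier was expected. The forecaster thought the driving force would be moderate. It concluded that the transition state should be central. The forecaster pictured H3 roughly between C3 and C2. It expected C3-N8 to be stretched at that point.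

I turn to the calculation, geometry first. The saddle point shows C2-H3 at 1.38 Å and C3-N8 at 1.96 Å and C3-H3 at 1.46 Å at the transition state.

How far has each bond changed there? I need a convention: the charges are IAO charges and the bond orders are of Wiberg's kind, in the IAO basis, at B3LYP-D3(BJ)/def2-SVP on the data set's geometries. The calculation gives a C2-H3 bond order of 0.42 at the transition state and a C3-N8 bond order of 0.38. For the third bond it gives a C3-H3 bond order of 0.35. The nitrile bond shows a C2-N8 bond order of 2.20. On the shares of change: C2-H3 has made 46% of its change in bond order, and C3-N8 has made 35% of its change in bond order. C3-H3 has made 61% of its change in bond order. I set two of them side by side: C3-H3 is further along than C3-N8 at the transition state. As an average: on average the three forming and breaking bonds stand at 47% of their change in bond order at the transition state. The calculation also gives a synchronicity of 0.86 at the transition state.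

Next the energies. The convention: the level is B3LYP-D3/TZVP in the gas phase and the energies are given in electronic energy, unless something else is named; a barrier is counted from the separate reactants, each as the data set optimised it on its own. Bond orders and charges are ours, at B3LYP-D3(BJ)/def2-SVP on the geometries of the RGD1 data set; the energies are that set's own, at B3LYP-D3/TZVP; the set assigned the saddle point to this reaction with a trained classifier, and it reports no path followed from it at a DFT level. The calculation gives a barrier of 72.1 kcal/mol in electronic energy at B3LYP-D3/TZVP in the gas phase (above the separate reactants, each as the data set optimised it on its own). For the two sides it gives a reaction energy of -9.0 kcal/mol in electronic energy at B3LYP-D3/TZVP in the gas phase (between the molecules of the two sides, each as the data set optimised it on its own). For the way back there is a reverse barrier in electronic energy at B3LYP-D3/TZVP in the gas phase (above the product as the data set optimised it on its own) that comes to 81.1 kcal/mol.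

Now item by item. On the barrier: the blind forecast of 42.0 kcal/mol for the barrier in electronic energy at B3LYP-D3/TZVP in the gas phase (above the separate reactants, each as the data set optimised it on its own) came out 30.1 kcal/mol too low. On the look of the saddle point: the blind forecast that the transition state would be central holds: the transition state is central. On the new bond to hydrogen: the blind forecast of 1.40 Å for C2-H3 at the transition state came out 0.02 Å too long, which counts as a hit. On the new carbon-nitrogen bond: the forecast of 1.80 Å for C3-N8 came out 0.16 Å too short.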